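In `C[C:3](=[O:1])[C@H:5](C1CCC1)[SiH:8](C)C>>C/[C:3]([O:1][SiH:8](C)C)=[CH:5]\C1CCC1`, the bond to be made is Si8-O1 and the bond to be broken is Si8-C5. As drawn, from left to right, this step is a 1,3-shift of a silyl group from carbon to oxygen. The reactant is a ketone. Its carbonyl carbon C3 carries a methyl group, is double-bonded to O1 and is singly bonded to C5. As drawn, C5 is a stereocentre with four different substituents: C3, Si8, one hydrogen atom and a cyclobutyl group, whose ring has four carbon atoms. Besides C5, Si8 bears one hydrogen atom and two methyl groups. In the reactant, O1 is the terminal atom of the carbonyl group and is bonded to C3 alone. The silicon atom keeps its hydrogen atom and both methyl groups through the step. The hydrogen atom and the cyclobutyl group on C5 remain attached, as does the methyl group on C3. Two further bonds change in order: C3-O1 drops to a single bond, and C5-C3 rises to a double bond. No bond to hydrogen forms or breaks, and no ring forms or opens. The product is the silyl ether of an enol, and new in it are the Si8-O1 bond and the C5-C3 double bond. O1 now bears C3 and Si8, while C5 bears the hydrogen atom and the cyclobutyl group beside C3 and is no longer a stereocentre. As drawn, the methyl group on C3 and the cyclobutyl group on C5 stand on the same side of the new double bond, with O1 on the opposite side. Counted from the reactant at its lowest located minimum; in this class one molecule passes through the saddle point; all at B3LYP-D3(BJ)/def2-SVP in the gas phase, the geometries and harmonic frequencies too. Zero-point energy is what a molecule's vibrations keep at absolute zero; a barrier takes in its change from starting point to saddle point. The barrier goes from 33.7 kcal/mol in electronic energy to 32.5 kcal/mol with zero-point energy: by -1.2 kcal/mol. 135 reactions of the class are counted: their median correction is -1.0 kcal/mol, and four of five run from -1.2 kcal/mol to -0.8 kcal/mol. Taking 1.0 kcal/mol off the electronic barrier of each of these reactions gave the one with zero-point energy to within 0.2 kcal/mol in at least four cases in five: the margin to keep. 33.7 kcal/mol less 1.0 kcal/mol leaves 32.7 kcal/mol; computed: 32.5 kcal/mol; the gap, 0.2 kcal/mol, lies inside the margin.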